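`CO[C-:7]([CH:6]=[CH2:1])[N+:2]#[C:8]C>>CO[C:7]1=[CH:6][CH2:1][C:8](C)=[N:2]1`

`C[C:8]#[N+:2][C-:7](c1cccc(Cl)c1)[CH:6]=[CH2:1]>>C[C:8]1=[N:2][C:7](c2cccc(Cl)c2)=[CH:6][CH2:1]1`

Each of the two reactions drawn here, read from left to right, is a 1,5-electrocyclisation of a C-vinyl nitrile ylide.

Both reactions share one framework, and the reacting atoms carry the same labels in each. In the two reactants a vinyl unit, C6 double-bonded to the terminal methylene carbon C1, stands on the carbanionic carbon C7. C7 is joined to the cationic nitrogen N2, and N2 is triple-bonded to C8, which bears a methyl group. One new bond forms, C8-C1, and it closes the ring; no bond breaks as drawn. In the same step C6-C1 drops to a single bond and C7-C6 rises to a double bond. The formal charges on C7 and N2 are absent from the drawn products. Each product is a neutral five-membered ring of four carbon atoms and one nitrogen atom, with a methylene group in the ring. In it C8 keeps its methyl group and is double-bonded to N2. The reactions differ in the one group on C7: the methoxy member has a methoxy group there, bound through oxygen, and the 3-chlorophenyl member has a benzene ring bound through a ring carbon, with chlorine at its meta position. C7 is neither end of the new bond; it is bonded to N2 and C6, the neighbours of C8 and C1, and its bond to C6 is one that changes.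

The two barriers have one kind of zero: the reactant at its lowest located minimum; the energies at both levels rest on the geometries optimised at B3LYP-D3(BJ)/def2-SVP; at 1.0 kcal/mol or less a gap counts as too close to call; the numbers compared are electronic energies in the gas phase. The methoxy member comes to a barrier of 10.1 kcal/mol at B3LYP-D3(BJ)/def2-SVP, the 3-chlorophenyl member to one of 11.5 kcal/mol, a gap of 1.4 kcal/mol with the methoxy member as the lower. The barriers at ωB97M-V/def2-TZVP are 7.8 kcal/mol for the methoxy member and 8.9 kcal/mol for the 3-chlorophenyl member; between the two lies a gap of 1.1 kcal/mol, the methoxy member being the lower. With the change of level the methoxy member's barrier moves by -2.3 kcal/mol and the 3-chlorophenyl member's by -2.6 kcal/mol; the 3-chlorophenyl member's barrier less the methoxy member's makes a gap of +1.4 kcal/mol before the change and of +1.1 kcal/mol after, a move of 0.3 kcal/mol. For the 112 pairs counted in this class, which 98 reactions make up, 2.3 kcal/mol is the median size of a barrier's move and 0.4 kcal/mol that of a gap's; eight of ten gaps move by 0.8 kcal/mol or less; 57 of the pairs have a gap that is called at B3LYP-D3(BJ)/def2-SVP: at ωB97M-V/def2-TZVP the order is kept in 44 of these, turned round in none and too close to call in 13; this pair is among those counted. Turning to a further pair of the class, the gap at ωB97M-V/def2-TZVP is estimated as the gap at B3LYP-D3(BJ)/def2-SVP, plus or minus 0.8 kcal/mol in eight cases of ten; against a gap's 0.4 kcal/mol, a barrier's own median move is 2.3 kcal/mol: twice as much or more; the 0.8 kcal/mol comes from the spread of the gaps' moves and holds nothing of the error of either level. This pair's gap moves by 0.3 kcal/mol, within the 0.8 kcal/mol that eight of ten keep; and the order stands: the lower barrier is the methoxy member's at B3LYP-D3(BJ)/def2-SVP and at ωB97M-V/def2-TZVP.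

How often such an estimate holds was counted on some computed cases of the class; for further cases it may hold less often.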